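In `C/[N:3]=[N+:9](\C)[N-:1]C(=O)C(F)(F)F.C/[CH:6]=[CH:5]\C>>C[N:3]1[N:9](C)[N:1](C(=O)C(F)(F)F)[C@@H:5](C)[C@H:6]1C`, methyl groups sit on N3 and N9 and a trifluoroacetyl group sits on N1, while a methyl group and one hydrogen sit on each of C5 and C6. The step drawn here, read from left to right, is a 1,3-dipolar cycloaddition of an azimine to an alkene. The azimine `C/[N:3]=[N+:9](\C)[N-:1]C(=O)C(F)(F)F` is an open chain of three nitrogen atoms, with N3, N9 and N1 in that sequence. N3 carries its methyl group and is joined to N9 by a double bond. N9, the middle atom of the chain, carries the positive formal charge and the second methyl group, and a single bond joins it to N1. N1, at the other end of the chain, carries the negative formal charge. Its trifluoroacetyl group places a carbonyl carbon directly on that nitrogen, and a trifluoromethyl group stands on the carbonyl carbon. The alkene `C/[CH:6]=[CH:5]\C` is a four-carbon chain with its double bond between C6 and C5, and its two methyl groups stand cis across that bond. The two ends of the nitrogen chain, N3 and N1, are the atoms that meet the alkene carbons. N3-C6 forms and N1-C5 forms, in the same step. N3-N9 drops to a single bond, and C6-C5 drops to a single bond. The product `C[C@@H:6]1[C@H:5](C)[N:1](C(=O)C(F)(F)F)[N:9](C)[N:3]1C` holds a new five-membered ring of three nitrogen atoms and two carbon atoms, and it carries no formal charge on N9 or N1. C5 now bears N1 and C6 now bears N3, and each of these carbons keeps its methyl group and its hydrogen. Both barriers are electronic energies in the gas phase, counted from the separated molecules, on geometries from B3LYP-D3(BJ)/def2-SVP. -0.4 kcal/mol: by so much this step's barrier moves from M06-2X/def2-TZVP, 12.9 kcal/mol, to ωB97M-V/def2-TZVP, 12.5 kcal/mol. That move has a median of -0.6 kcal/mol in its class (154 steps computed alike) and runs from -1.4 kcal/mol to +0.2 kcal/mol in eight of ten: this step lies inside that span. What to allow for on a next step of this class computed alike: 0.8 kcal/mol around the barrier at M06-2X/def2-TZVP with the class's median added, as in eight of ten or more of these steps. Tried on this step: 12.3 kcal/mol expected, 12.5 kcal/mol found at ωB97M-V/def2-TZVP: off by 0.2 kcal/mol, inside the allowance.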